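`C[c:1]1[n:10][n:6][cH:9][n:8][n:4]1.CCS[CH:2]=[CH2:11]>>CCS[C@H:2]1[C@:1]2(C)[N:10]=[N:6][C@@H:9]([N:8]=[N:4]2)[CH2:11]1`

`C[c:1]1[n:10][n:6][cH:9][n:8][n:4]1.[CH2:2]=[CH2:11]>>C[C@@:1]12[N:10]=[N:6][C@@H:9]([N:8]=[N:4]1)[CH2:11][CH2:2]2`

The pair shown is made of two reactions of a single class: each time, from left to right as drawn, a Diels-Alder reaction of an azine with an alkene or allene.

The two structures differ in one group: the ethylthio member has an ethylthio group where the hydrogen member has a hydrogen atom. The left-hand side of each reaction holds two molecules. One is the same azine in both members, a six-membered ring of C1, N10, N6, C9, N8 and N4 with a methyl group on C1. The other is an alkene with the double bond C2-C11. The right-hand side of each reaction is one bicyclic molecule, in which C1 and C9 are bridgeheads linked by three two-atom bridges: N10 and N6, N4 and N8, C2 and C11. It has two bonds that the left-hand side lacks, C1-C2 and C9-C11, and no pair of labelled atoms loses its bond entirely. C2-C11, C1-N4, C1-N10, N6-C9 and N8-C9 each drop to a single bond. N4-N8 and N10-N6 each rise to a double bond. The changed group stands on C2, an atom whose bonds change, on both sides of the reaction; on the right-hand side, C2 is a ring atom joined to C1 and C11. The sulfur atom of the group is bonded directly to that carbon, and the ethyl part lies beyond the sulfur.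

Structures are not part of the comparison: reactants and products are those optimised at B3LYP-D3(BJ)/def2-SVP for both levels; only the level changes; the reaction energies stay electronic and in the gas phase; for both members the reaction energy is taken between the separate, relaxed molecules of the two sides, right-hand side less left-hand side; reaction energies are ranked with their signs, the more negative being the lower, and not ranked at 1.0 kcal/mol or less apart.

At M06-2X/def2-TZVP, -19.7 kcal/mol is computed as the reaction energy of the ethylthio member, -26.1 kcal/mol as that of the hydrogen member, so that the hydrogen member lies 6.4 kcal/mol lower.

Taken at ωB97M-V/def2-TZVP, the reaction energy is -22.7 kcal/mol in the ethylthio member's case and -27.8 kcal/mol in the hydrogen member's; the hydrogen member's reaction energy is the lower of the two, by 5.1 kcal/mol.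

On paper, the hydrogen member's reaction forwards and the ethylthio member's backwards add up to an exchange, whose energy is the hydrogen member's reaction energy less the ethylthio member's.

As the level changes, the ethylthio member's reaction energy shifts by -3.0 kcal/mol, the hydrogen member's by -1.7 kcal/mol; the difference reads -6.4 kcal/mol at M06-2X/def2-TZVP and -5.1 kcal/mol at ωB97M-V/def2-TZVP and so changes by 1.3 kcal/mol.

For 319 counted pairs from 277 reactions of the class, signs aside, the median is 2.9 kcal/mol for a reaction energy's shift and 0.3 kcal/mol for a difference's change, and 0.7 kcal/mol bounds the change in eight pairs out of ten; a lower member can be named at M06-2X/def2-TZVP in 234 pairs: at ωB97M-V/def2-TZVP the same member is lower in 206, the other in none, and the call is too close in 28; this pair was itself counted for the class.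

For one more pair from the class, the difference at M06-2X/def2-TZVP is kept as the estimate at ωB97M-V/def2-TZVP, with 0.7 kcal/mol either way covering eight cases out of ten; in 206 of the 234 ranked pairs the lower member stays the same; for a single reaction energy the median shift is 2.9 kcal/mol: at least twice a difference's 0.3 kcal/mol; whether either level is right in itself, these counts do not say.

The rule, applied to this pair, misses by 1.3 kcal/mol, outside the 0.7 kcal/mol allowed; and the hydrogen member keeps the lower reaction energy from M06-2X/def2-TZVP to ωB97M-V/def2-TZVP.

How often such an estimate holds was counted on some computed cases of the class; for further cases it may hold less often.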